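`O=[C:2]1[CH:9]=[C:5](C(F)(F)F)[C@@H:4]1C(F)F`

Which bonds have to be made and broken at C2, C4, C5 and C9 in `O=[C:2]1[CH:9]=[C:5](C(F)(F)F)[C@@H:4]1C(F)F>>O=[C:2]=[CH:9]/[C:5](C(F)(F)F)=[CH:4]\C(F)F`?

The step drawn here, read from left to right, is an electrocyclic ring opening of a cyclobutenone to a vinylketene.

What is the reactant? It is a ring of four carbon atoms, running C2, C9, C5, C4 and closed by the bond from C4 back to C2. C2 is the carbonyl carbon and carries the oxygen outside the ring. C9 bears one hydrogen and is joined to C5 by the one carbon-carbon double bond of the ring.

What sits on the other two ring atoms? C5 carries the trifluoromethyl group. C4 carries one hydrogen and the difluoromethyl group, and it is the one stereocentre of the molecule, drawn with a defined configuration. The two fluorinated groups therefore stand on neighbouring ring atoms.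

Which bond is lost? C2-C4 breaks: this is the single bond between the carbonyl carbon and the stereocentre, and with it the ring opens. No bond forms between atoms that are apart in the reactant, so the four carbons stay linked in the row C2, C9, C5, C4.

Which bonds along that row change between single and double? C2-C9 rises to a double bond. C5-C4 rises to a double bond. C9-C5 drops to a single bond.

What is new in the product? An open chain stands in place of the ring. C2 now bears two double bonds, one to its oxygen and one to C9, and is the central carbon of the ketene end. C4 is now an alkene carbon with its hydrogen and its difluoromethyl group, and it is a stereocentre no longer.

Both barriers count from the minimum at the reactant end of the path, at B3LYP-D3(BJ)/def2-SVP, with geometries and harmonic frequencies of that level, as an ideal gas at 298.15 K and 1 atm; in this class one molecule passes through the saddle point. A Gibbs free energy of activation adds to the electronic barrier the changes in zero-point energy, thermal enthalpy and, times minus the temperature, entropy. A correction of -2.3 kcal/mol leads from 26.8 kcal/mol in electronic energy to 24.5 kcal/mol in free energy. One molecule keeps its translation and nearly all its rotation: the entropy term alone comes to -0.6 kcal/mol. Over 96 counted reactions of the class: a median of -1.4 kcal/mol, -2.0 kcal/mol to -1.0 kcal/mol for four in five; here it lies under that range. For a further reaction of the class: its electronic barrier less 1.4 kcal/mol, margin 0.6 kcal/mol: enough in at least four of five counted reactions. Here: 25.4 kcal/mol with the median correction, 24.5 kcal/mol by the calculation: 0.9 kcal/mol apart, outside the margin.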